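I start with the drawing: `C[C:1](C)=[S+:7][O-:9].CC(C)(C)[C:3]#[CH:4]>>CC(C)(C)[C:3]1=[CH:4][C:1](C)(C)[S:7][O:9]1`. Two methyl groups sit on C1. S7 is bonded to C1 and to O9, with a formal positive charge on S7 and a formal negative charge on O9. A tert-butyl group sits on C3. C4 is the terminal alkyne carbon and carries one hydrogen.

The step drawn here, read from left to right, is a 1,3-dipolar cycloaddition of a sulfine (a thiocarbonyl oxide) to an alkyne.

Partner A is `C[C:1](C)=[S+:7][O-:9]`, which bears C1, S7 and O9, and partner B is `[CH:4]#[C:3]C(C)(C)C`, which bears C3 and C4.

Now the bonds. Two bonds must form, C1-C4 and O9-C3. C4-C3 drops to a double bond. C1-S7 drops to a single bond. The product is `CC1(C)C=C(C(C)(C)C)OS1`, which contains a ring of five atoms. That much I can read without any calculation.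

What should the transition state look like? From these structures one would expect C1-C4 to be the better developed bond there. The forecaster reasoned that the tert-butyl group on C3 would hold O9 back. It thought the charged oxygen would keep its electron density until the carbon-carbon bond had organised the approach. The forecaster expected O9-C3 to stay somewhat longer than C1-C4 at that point. It reasoned that the final oxygen-carbon bond would be much shorter than the final carbon-carbon bond, so C1-C4 should stand further along in bond order. The forecaster argued that the triple bond must bend. It assumed that the methyl groups and the tert-butyl group would add cost, and it expected a barrier built from those costs.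

I go to the saddle point now. The optimised structure has C1-C4 at 2.13 Å and O9-C3 at 2.33 Å at the transition state. For the carbon-carbon contact, the forecast of 2.25 Å for C1-C4 was 0.12 Å too long, which counts as a hit. The forecast of 2.35 Å for O9-C3 was 0.02 Å too long, which counts as a hit. The closed ring has a C1-C4 distance of 1.51 Å at the product end of the path and an O9-C3 distance of 1.37 Å.

Distances alone leave me short, so I need a yardstick. By bond order is meant the Wiberg bond order in the IAO basis, by charge the IAO charge, at B3LYP-D3(BJ)/def2-SVP. In the calculation the saddle point carries a C1-C4 bond order of 0.38 at the transition state and an O9-C3 bond order of 0.24. The old framework shows a C1-S7 bond order of 1.27 and a C4-C3 bond order of 2.48.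

How far has each new bond come? C1-C4 stands at 38% of its change in bond order, while O9-C3 stands at 23% of its change in bond order. Along the path O9-C3 lags behind C1-C4. The blind forecast that C1-C4 would be further along than O9-C3 at the transition state holds: at the transition state, C1-C4 is further along than O9-C3. Along the path the bonds change in one stage. The two forming bonds have made 30% of their change in bond order on average at the transition state, and this is an early transition state.

Which partner gives electrons? Partner B has given up 0.06 e of charge at the transition state, and partner A has taken up 0.06 e of charge at the transition state. I settle that and move on.

Now the energy. The level is ωB97M-V/def2-TZVP//B3LYP-D3(BJ)/def2-SVP in the gas phase and the energies are given in electronic energy, unless something else is named; a barrier is counted from the complex of the two partners. Each partner pays to bend into shape, and the electronic distortion energy of partner A at B3LYP-D3(BJ)/def2-SVP in the gas phase, 16.3 kcal/mol, is larger than that of partner B, 10.2 kcal/mol. Against that stands an electronic interaction energy of -14.6 kcal/mol between the two distorted partners at the transition state at B3LYP-D3(BJ)/def2-SVP in the gas phase.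

How high is the climb? The calculation gives a barrier of 27.5 kcal/mol in electronic energy above the complex of the two partners at ωB97M-V/def2-TZVP//B3LYP-D3(BJ)/def2-SVP in the gas phase. As for the height, the blind forecast of 18.0 kcal/mol for the barrier in electronic energy above the complex of the two partners at ωB97M-V/def2-TZVP//B3LYP-D3(BJ)/def2-SVP in the gas phase was 9.5 kcal/mol too low.

Where does the step end? It ends with a reaction energy in electronic energy between the minima at the two ends of the path at ωB97M-V/def2-TZVP//B3LYP-D3(BJ)/def2-SVP in the gas phase that comes to -44.5 kcal/mol.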